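Which bonds change in `FC(F)(F)[C:5]([CH:3]=[CH2:4])=[CH2:2].N#C/[CH:1]=[CH:7]/Cl>>N#C[C@H:1]1[CH2:2][C:5](C(F)(F)F)=[CH:3][CH2:4][C@@H:7]1Cl`, and how high is the barrier of this step? The molecule `FC(F)(F)[C:5]([CH:3]=[CH2:4])=[CH2:2]` is a chain of four carbons, C2, C5, C3 and C4, with its double bonds at C5-C2 and C4-C3. The trifluoromethyl group sits on the inner carbon C5, next to the reacting end C2; the other inner carbon, C3, bears a hydrogen, and the ends C2 and C4 are methylene groups. The molecule `N#C/[CH:1]=[CH:7]/Cl` has one carbon-carbon double bond, C7-C1: C1 bears the cyano group and a hydrogen, C7 a chlorine atom and a hydrogen, and the cyano group and the chlorine atom stand trans as drawn. As drawn, from left to right, this step is a Diels-Alder reaction. Two bonds form: C4-C7, which joins the methylene end C4 to the chlorine-bearing carbon, and C2-C1, which joins the methylene end C2 to the cyano-bearing carbon. C7-C1 drops to a single bond, as do C4-C3 and C5-C2, and C3-C5 rises to a double bond. New in the product `N#C[C@H:1]1[CH2:2][C:5](C(F)(F)F)=[CH:3][CH2:4][C@@H:7]1Cl` is a six-membered carbon ring, in which C1 and its neighbour C7 are now each bonded to two ring carbons.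

Both barriers count from the separated molecules, at B3LYP-D3(BJ)/def2-SVP, with geometries and harmonic frequencies of that level, as ideal gases at 298.15 K and 1 atm each; in this class two molecules meet at the saddle point. The transition state computed for this step is the endo one; the exo one lies lower in energy. To the electronic barrier are added the changes in zero-point energy and thermal enthalpy and the entropy term, which is minus the temperature times the change in entropy. In free energy the barrier of this step reads 28.0 kcal/mol, in electronic energy 13.8 kcal/mol: they differ by the correction, +14.2 kcal/mol. Taken alone the entropy term amounts to +13.5 kcal/mol; joining two freely moving molecules into one unit at the saddle point trades translation and rotation for vibration. Counted over 3,917 of the class's steps, the correction has a median of +15.0 kcal/mol; the middle four fifths reach from +14.2 kcal/mol to +15.8 kcal/mol; the step told here lies at the lower end of that range. For a further step of the class: its electronic barrier plus 15.0 kcal/mol, margin 0.8 kcal/mol: enough in at least four of five counted steps. Applied here the rule yields 28.8 kcal/mol, the calculation 28.0 kcal/mol; that leaves 0.8 kcal/mol, which is inside the margin.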